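`C[CH3:2].C=[C:1](N)[NH2:8]`

Trust nothing yet; begin with what is drawn. C1 bears two amino groups and a double bond to a terminal methylene carbon, and N8 is the nitrogen of one of those amino groups. C2 is a carbon of ethane, with a methyl group beside it and H2 among its hydrogens. The step as drawn is `C[CH3:2].C=[C:1](N)[NH2:8]>>C=[C:1](N)[CH2:2]C.[NH3:8]`. Here C2-C1 and H2-N8 form, C2-H2 and C1-N8 break, and the reacting atoms make a ring of four atoms at the transition state.

The forecaster reasoned that nothing about the partners would favour this exchange. It reasoned that the hydrogen on C2 would have no activation, and that the second amino group would make C1 a poor site for attack by a carbon fragment. The forecaster expected the lone pair on N8 to begin pulling H2 off C2 while C1 still kept its hold on N8. A second phase was then expected, with C2 attacking C1 and expelling N8. The forecaster judged the thermochemistry to be roughly balanced, so the transition state should sit near the middle of the path. It concluded that the path would run in two stages through one saddle point.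

Now the calculation. For the numbers from here on, energies are given in electronic energy at B3LYP-D3(BJ)/def2-SVP in the gas phase, unless something else is named, and a barrier is counted from the complex of the two partners. As for the bonds, by bond order is meant the Wiberg bond order in the IAO basis.

Where on the path does the saddle point stand? The transition state lies at 30% of the stretch of the path in which the bonds change. How high is it? The calculation gives a barrier in electronic energy above the complex of the two partners at ωB97M-V/def2-TZVP//B3LYP-D3(BJ)/def2-SVP in the gas phase that comes to 93.2 kcal/mol. Alongside stands a barrier in electronic energy above the complex of the two partners at B3LYP-D3(BJ)/def2-SVP in the gas phase that comes to 91.0 kcal/mol. The blind forecast of 75.0 kcal/mol for the barrier in electronic energy above the complex of the two partners at B3LYP-D3(BJ)/def2-SVP in the gas phase came out 16.0 kcal/mol too low.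

And its position by bond order? The blind forecast that the transition state would be central holds: the four forming and breaking bonds have made 56% of their change in bond order at the transition state, on average: by that measure (under 40% early, over 60% late) it is central; where it lies on the way, in per cent of the stretch, is another measure. How do H2-N8 and C2-C1 compare at that saddle point? H2-N8 is further along than C2-C1 at the transition state.

What remains of C2-H2 further along, and does C1-N8 still stand? 49% into the stretch of the path in which the bonds change, the electronic energy at B3LYP-D3(BJ)/def2-SVP in the gas phase stands at 83.7 kcal/mol above the complex of the two partners; C2-C1 is 2.04 Å long (bond order 0.60), H2-N8 is 1.03 Å long (0.87), C2-H2 is 2.37 Å long (0.01), C1-N8 is 1.57 Å long (0.77). How much of C1-N8 survives at the close of the stretch? 100% into that stretch the energy stands at 38.7 kcal/mol; C2-C1 is 1.55 Å long (bond order 0.99), H2-N8 is 1.03 Å long (0.93), C2-H2 is 3.06 Å long (0.00), C1-N8 is 2.06 Å long (0.18). At 100% of that stretch the path is not yet at its end: the energy there lies 38.1 kcal/mol above the minimum at the product end of the path. The full path shows a reaction energy in electronic energy between the minima at the two ends of the path at B3LYP-D3(BJ)/def2-SVP in the gas phase that comes to 0.6 kcal/mol.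

Does the breaking of C2-H2 really come ahead of C1-N8? The blind forecast that C2-H2 would change before C1-N8 along the path holds: along the path C2-H2 changes before C1-N8. And does H2 leave C2 with N8 already taking it up? Along the path C2-H2 and H2-N8 change together. How far apart do C2-H2 and C1-N8 reach their midpoints? C2-H2 is half changed at 21% of the stretch of the path in which the bonds change, and C1-N8 is half changed at 78% of that stretch. How many stages does the path have, then? The blind forecast that the path would run in two stages does not hold: the path has a single stage.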